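Groups at the reacting atoms, straight off the drawing: in `C/[CH:9]=[CH:7]\N` the double bond joins C9, which carries a methyl group and one hydrogen, to C7, which carries an amino group and one hydrogen. In `[H]/N=[C:6](/C)[OH:8]` C6 carries three things: a methyl group, the hydroxyl oxygen O8, and a nitrogen joined by a double bond, with its own hydrogen on it. The product as drawn is `[H]/N=[C:6](/C)[CH:9](C)[CH:7](N)[OH:8]`. Sorted by what happens to the bonds, this step stands with steps that start from two molecules, from a public data set, recomputed alike, in which likewise a carbon-carbon bond forms, a carbon-oxygen bond forms, a carbon-oxygen bond breaks and a carbon-carbon double bond becomes a single bond. In the steps of one class the same bonds change and the same ones share an atom; the members have at most 10 non-hydrogen atoms. Note to self on what these are: the first molecule is a propene with an amino group on its end carbon, and the second is an imidic acid, the hydroxy form of an amide group. Two molecules give one, with nothing split off. The reacting atoms are C6, O8, C7 and C9. C6-C9 forms and O8-C7 forms, while C6-O8 breaks and C7-C9 drops to a single bond, all in the same step. At the saddle point these reacting atoms form a ring of four atoms. New in the product: C6 bears C9 where O8 stood, C9 bears C6 beside its methyl group, and C7 bears a hydroxyl group beside its amino group. Electronic energies in the gas phase, barriers from the separated molecules; both levels on geometries from B3LYP-D3(BJ)/def2-SVP. This step's barrier reads 55.0 kcal/mol at B3LYP/def2-SVP and 48.1 kcal/mol at B3LYP-D3(BJ)/def2-SVP, a move by -6.9 kcal/mol. Of its class 179 steps are computed alike: for them that move has a median of -6.4 kcal/mol, and eight of ten lie between -8.1 kcal/mol and -5.2 kcal/mol: this step lies inside that span. The barrier at B3LYP-D3(BJ)/def2-SVP of a next step computed alike is estimated by its barrier at B3LYP/def2-SVP with the class's median added, give or take 1.7 kcal/mol: it held in eight of ten or more of these steps. This step's own barriers, 55.0 kcal/mol at B3LYP/def2-SVP and 48.1 kcal/mol at B3LYP-D3(BJ)/def2-SVP, differ by 6.9 kcal/mol; with the median added the sum reads 48.6 kcal/mol and misses by 0.5 kcal/mol: within the allowance. This step is itself among the 179 steps counted.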